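In `OC/[CH:8]=[CH:1]/[CH:6]=[CH:2]/CCC[CH:3]=[CH2:4]>>OC[C@@H:8]1[CH2:4][C@@H:3]2CCC[C@@H:2]2[CH:6]=[CH:1]1`, a hydroxymethyl group sits on C8, at one end of the conjugated run C8, C1, C6, C2. A chain of three methylene groups ties the other end, C2, to C3, and C4 is a methylene end. As drawn, from left to right, this step is an intramolecular Diels-Alder reaction. The drawing asks for two new bonds: C2-C3 forms and C8-C4 forms. These close a five-membered ring, which holds the chain, and a six-membered ring. C1-C6 rises to a double bond, while C1-C8, C2-C6 and C3-C4 each drop to a single bond. The transition state is cis.

From the structures the forecaster expected an essentially unactivated addition. The forecaster reasoned that the hydroxymethyl group would neither strongly raise nor lower the barrier. The forecaster expected the tether to pinch the approach of the alkene and to cost energy at the saddle point. It expected further costs from folding an extended reactant into the reactive shape and from the s-cis arrangement of the diene. The forecaster reasoned that turning two pi bonds into two sigma bonds would release much energy. It expected the lost diene conjugation, the substitution on the new ring and the closing of the five-membered ring to temper that release.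

For what follows, the level is ωB97M-V/def2-TZVP//B3LYP-D3(BJ)/def2-SVP in the gas phase, the energies are given in electronic energy and a barrier is counted from the reactant at its lowest located minimum, unless something else is named. The calculation finds a 27.1 kcal/mol barrier above the reactant at its lowest located minimum, in electronic energy at ωB97M-V/def2-TZVP//B3LYP-D3(BJ)/def2-SVP in the gas phase. The blind forecast of 25.0 kcal/mol for the barrier in electronic energy above the reactant at its lowest located minimum at ωB97M-V/def2-TZVP//B3LYP-D3(BJ)/def2-SVP in the gas phase turned out 2.1 kcal/mol too low.

Zero-point energy is the vibrational energy that a molecule keeps even in its lowest vibrational state. Its inclusion brings a 27.9 kcal/mol barrier above the reactant at its lowest located minimum, in electronic energy with zero-point energy at ωB97M-V/def2-TZVP//B3LYP-D3(BJ)/def2-SVP in the gas phase. Enthalpy brings a 26.5 kcal/mol barrier above the reactant at its lowest located minimum, in enthalpy at ωB97M-V/def2-TZVP//B3LYP-D3(BJ)/def2-SVP in the gas phase. Free energy brings a 31.1 kcal/mol barrier above the reactant at its lowest located minimum, in free energy (harmonic, 1 M) at ωB97M-V/def2-TZVP//B3LYP-D3(BJ)/def2-SVP in the gas phase.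

Other levels on the same geometries come next. On the geometries optimised at B3LYP-D3(BJ)/def2-SVP, the saddle point's and those of the minima on both sides, the barrier in electronic energy above the reactant at its lowest located minimum in the gas phase comes to 22.3 kcal/mol at B3LYP-D3(BJ)/def2-SVP, 28.6 kcal/mol at B3LYP/6-31G(d), 21.9 kcal/mol at PBE0-D3(BJ)/def2-TZVP, 27.6 kcal/mol at ωB97X-D/6-311+G(d,p) and 27.1 kcal/mol at ωB97M-V/def2-TZVP. From B3LYP-D3(BJ)/def2-SVP to B3LYP/6-31G(d)//B3LYP-D3(BJ)/def2-SVP the barrier, counted from the reactant at its lowest located minimum, rises by 6.3 kcal/mol; both barriers are in electronic energy in the gas phase.

A continuum solvent model comes last. At B3LYP-D3(BJ)/def2-SVP, in electronic energy, the SMD (solvation model based on density) continuum model of acetonitrile in place of the gas phase moves the barrier, counted from the reactant at its lowest located minimum, by 0.4 kcal/mol: the two values count as about the same.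

The path ends with a reaction energy that comes to -40.1 kcal/mol between the minima at the two ends of the path, in electronic energy at ωB97M-V/def2-TZVP//B3LYP-D3(BJ)/def2-SVP in the gas phase. The calculation also has a reaction energy that comes to -38.0 kcal/mol between the reactant and the product, each at its lowest located minimum, in electronic energy at ωB97M-V/def2-TZVP//B3LYP-D3(BJ)/def2-SVP in the gas phase. The blind forecast of -36.0 kcal/mol for the reaction energy in electronic energy between the reactant and the product, each at its lowest located minimum at ωB97M-V/def2-TZVP//B3LYP-D3(BJ)/def2-SVP in the gas phase turned out 2.0 kcal/mol too high, which counts as a hit.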